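`C1CC1[N+:1](=[CH2:8])[O-:4].CCC[C:5]#[N:9]`

I begin with the ring of five reacting atoms: C8, N1 and O4 on one side, C5 and N9 on the other. I write the step down: `C1CC1[N+:1](=[CH2:8])[O-:4].CCC[C:5]#[N:9]>>CCC[C:5]1=[N:9][CH2:8][N:1](C2CC2)[O:4]1`. As drawn, from left to right, this step is a 1,3-dipolar cycloaddition of a nitrone to a nitrile.

I read the left side atom by atom. N1 carries the positive formal charge and O4 the negative one. C8 is a methylene end, double-bonded to N1. N1 also bears a three-membered carbon ring. The second molecule is a nitrile, with a propyl chain on C5 and a triple bond between C5 and N9.

Now the right side. New bonds C8-N9 and O4-C5 close the ring. C8-N1 drops to a single bond. C5-N9 ends as a double bond. The drawn product carries no formal charges.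

So the bonds are settled, and the height comes next. How high is the barrier? One saddle point, but from which zero do I count? With which method? In which medium? I pin down my convention: energies are given in electronic energy at ωB97M-V/def2-TZVP//B3LYP-D3(BJ)/def2-SVP in the gas phase, unless something else is named, and a barrier is counted from the separated molecules. For this saddle point the calculation gives a barrier of 16.3 kcal/mol in electronic energy above the separated molecules at ωB97M-V/def2-TZVP//B3LYP-D3(BJ)/def2-SVP in the gas phase.

Now the zero. Two separated molecules are one starting point. The complex they form is another. I move my zero to that complex and get a barrier of 20.3 kcal/mol in electronic energy above the complex of the two partners at ωB97M-V/def2-TZVP//B3LYP-D3(BJ)/def2-SVP in the gas phase. I check the gap between the two zeros where the geometries were made. Counted from the complex of the two partners the barrier in electronic energy at B3LYP-D3(BJ)/def2-SVP in the gas phase is 4.8 kcal/mol higher than counted from the separated molecules. The depth of the complex is no sharp number here: in a double-zeta basis close partners borrow each other's basis functions, and that lowers both the complex and the transition state by a few kcal/mol against the separated molecules.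

Next I leave the zero alone and turn to the method. The geometries stay fixed, and only the energy evaluation changes. With the saddle point and the minima on both sides kept as optimised at B3LYP-D3(BJ)/def2-SVP, the barrier in electronic energy above the separated molecules in the gas phase comes to 13.6 kcal/mol at B3LYP-D3(BJ)/def2-SVP, 17.9 kcal/mol at M06-2X/def2-TZVP, 17.7 kcal/mol at ωB97X-D/6-311+G(d,p), 15.1 kcal/mol at ωB97X-D/def2-SVP and 16.3 kcal/mol at ωB97M-V/def2-TZVP. I go through the shifts one at a time. First, set against B3LYP-D3(BJ)/def2-SVP, M06-2X/def2-TZVP//B3LYP-D3(BJ)/def2-SVP raises the barrier, counted from the separated molecules, by 4.3 kcal/mol, both in electronic energy in the gas phase. Then set against B3LYP-D3(BJ)/def2-SVP, ωB97X-D/6-311+G(d,p)//B3LYP-D3(BJ)/def2-SVP raises the barrier, counted from the separated molecules, by 4.1 kcal/mol, both in electronic energy in the gas phase. The third one is this: set against B3LYP-D3(BJ)/def2-SVP, ωB97X-D/def2-SVP//B3LYP-D3(BJ)/def2-SVP raises the barrier, counted from the separated molecules, by 1.5 kcal/mol, both in electronic energy in the gas phase.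

Solvent comes last, and I take its shifts in pairs, one solvent at a time. Going from the gas phase to a conductor-like polarizable continuum model of toluene at B3LYP-D3(BJ)/def2-SVP, in electronic energy, raises the barrier, counted from the separated molecules, by 2.1 kcal/mol, and going from the gas phase to the SMD (solvation model based on density) continuum model of toluene at B3LYP-D3(BJ)/def2-SVP, in electronic energy, raises the barrier, counted from the separated molecules, by 1.7 kcal/mol. Now the other solvent. Going from the gas phase to a conductor-like polarizable continuum model of acetonitrile at B3LYP-D3(BJ)/def2-SVP, in electronic energy, raises the barrier, counted from the separated molecules, by 4.2 kcal/mol, and going from the gas phase to the SMD (solvation model based on density) continuum model of acetonitrile at B3LYP-D3(BJ)/def2-SVP, in electronic energy, raises the barrier, counted from the separated molecules, by 3.2 kcal/mol.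

One question remains: where does the step lead? The step has a -18.1 kcal/mol reaction energy in electronic energy between the minima at the two ends of the path at B3LYP-D3(BJ)/def2-SVP in the gas phase. The path ends with a -20.2 kcal/mol reaction energy in electronic energy between the minima at the two ends of the path at ωB97M-V/def2-TZVP//B3LYP-D3(BJ)/def2-SVP in the gas phase.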